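First reaction as drawn: `C=[C:3]=[CH2:13].C[O:2][C:6](=O)CN>>C=[C:3]([O:2]C)[CH2:13][C:6](=O)CN`. Second reaction as drawn: `O[CH2:4]O.[H]/[N:9]=[CH:12]/[C:10](C)=[CH2:1]>>C/[C:10]([CH2:1][CH:4](O)O)=[CH:12]/[NH2:9]`.

I take the first reaction now. One partner is allene: three carbons in a row, joined by two double bonds. C3 is the central carbon. C13 is one of its end carbons. The other partner is an ester. Its carbonyl carbon is C6, which also bears an aminomethyl group. O2 is the methoxy oxygen, bonded to C6.

Now the changes, one at a time. C13-C6 forms, a new carbon-carbon bond. C3-O2 forms, a new bond from the central allene carbon to the methoxy oxygen. C6-O2 breaks. That makes two bonds formed and one broken. C13-C3 drops to a single bond. The methoxy group moves from C6 to C3. I keep that picture: a carbon end of the allene goes to C6, and the methoxy group goes the other way, to C3. The reacting atoms form a ring of four atoms at the transition state: C3, C13, C6 and O2.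

Next, the product. C3 carries the methoxy group and keeps its other double bond, which gives an enol ether. C6 is a ketone carbon now, bonded to C13 and to the aminomethyl carbon. C13 is a methylene between C3 and C6. The amino group stays as drawn. Every bond that changes here runs between carbon and carbon or between carbon and oxygen. The hydrogens sit on the methyl group, on the carbons of the chain and on the nitrogen, and each stays on its atom.

What does the calculation make of the allene and the ester?

The level is ωB97M-V/def2-TZVP on geometries from B3LYP-D3(BJ)/def2-SVP in the gas phase throughout; each barrier is counted from the separated molecules. Temperature 298.15 K; zero-point and thermal terms from a frequency calculation at B3LYP-D3(BJ)/def2-SVP. The first reaction's barrier in kcal/mol: electronic energy 54.7; with zero-point energy 55.0; enthalpy 54.1; free energy (harmonic, 1 atm) 67.0; free energy (low modes after Grimme, 1 M) 65.1.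

I turn to the second drawing. One partner is methanediol. C4 carries two hydroxyl groups, and H4 is one of its hydrogens. The other partner is an imine. N9 is double-bonded to C12 and bears a hydrogen of its own. C12 is joined to C10 by a single bond. C10 bears a methyl group and a double bond to the end carbon C1. I read the chain N9, C12, C10, C1 as double, single, double.

Now its changes. C4-C1 forms, a new carbon-carbon bond. N9-H4 forms, a new bond to hydrogen. C4-H4 breaks. C12-N9 drops to a single bond. C12-C10 rises to a double bond. C10-C1 drops to a single bond. I count two bonds formed, one broken and three changed in order. H4 moves from C4 to N9. The reacting atoms form a ring of six atoms at the transition state: C4, C1, C10, C12, N9 and H4.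

Next, the product. N9 sits in an amino group on C12. The double bond runs between C12 and C10, and the methyl group stays on C10. C1 is a methylene between C10 and C4. C4 keeps both hydroxyl groups.

And the methanediol with the imine?

The barrier of the second reaction, kind by kind, in kcal/mol: 51.5 (electronic energy), 49.4 (with zero-point energy), 48.9 (enthalpy), 61.0 (free energy, harmonic, 1 atm), 59.4 (free energy, low modes after Grimme, 1 M).

At 298.15 K a move of the standard state from 1 atm to 1 M takes 1.9 kcal/mol (RT ln 24.46) off both free-energy barriers: two molecules become one saddle point in each reaction. What is left of the last step once the standard state is set aside, about -0.1 in the first reaction and about +0.3 kcal/mol in the second, is the low modes' treatment after Grimme.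

Back to the drawings, with both in view. In each reaction a new carbon-carbon bond forms, and a bond at one end of that new bond breaks. In each a group moves to another atom: a methoxy group in the first reaction, a hydrogen in the second. The reacting atoms form a ring of four atoms in the first reaction and of six in the second. The first reaction turns an ester into a ketone that also holds an enol ether. The second reaction turns an imine into an amine on a double bond, with both double bonds of the imine replaced by one in the middle of the chain.

Side by side, one or more of the bonds that form or break in the second reaction end at a hydrogen atom, in the first reaction none does; both start from two molecules and end as one; the two are paired because their electronic barriers lie within 5.0 kcal/mol, their heavy atoms within three, they share no molecule and are not of one class. In electronic energy the first reaction's barrier is the higher by 3.2 kcal/mol, in free energy (low modes after Grimme, 1 M) by 5.7 kcal/mol: the gap has grown by 2.5 kcal/mol. Step by step, the first reaction's barrier less the second's changes by +2.4 with zero-point energy, by -0.4 on the way to enthalpy, by +0.8 on the way to free energy and by -0.3 kcal/mol in the last step; a plus raises the first reaction's barrier against the second's. The largest of the four parts is that of zero-point energy; in 57 of every 100 pairs of this kind (a hydrogen at the changing bonds in one reaction alone; both from two molecules to one) chosen as this one is, computed alike, in which one step leads at all, the same step leads. Adding zero-point energy moves the second reaction's barrier by -2.1 and the first reaction's by +0.3 kcal/mol: the second reaction's step is the lower.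

In the methanediol, C4-H4 breaks at the carbon that carries both hydroxyl groups.

The drawings show eleven bonds to hydrogen at the start of the first reaction and eleven at the start of the second. The first reaction has eleven modes above 2,500 cm-1 in the two separate molecules and eleven at the saddle point; the second has eleven and ten; in both the first count equals the number of bonds to hydrogen atoms; in the second reaction one bond to hydrogen breaks, C4-H4, and one such mode is missing at the saddle point; in the first reaction none breaks and none is missing. The modes above 2,500 cm-1 move the first reaction's barrier by -0.2 and the second's by -4.3 kcal/mol: the second reaction's part is the lower; all other modes together move the first's by +0.5 and the second's by +2.2 kcal/mol. In this pair, as in 67 of 100 of its kind, the lower zero-point step is that of the reaction with a hydrogen among the atoms whose bonds form or break; here every pair of the kind is counted, whichever step leads, and only the two zero-point steps are compared. Stretches of bonds to hydrogen make up the modes above 2,500 cm-1; the second reaction's saddle point has one such stretch fewer than the two separate molecules, that of the bond to hydrogen that breaks, and that stretch's zero-point energy comes off the barrier; the modes above 2,500 cm-1 put 4.1 kcal/mol between the two zero-point steps, and all other modes together close 1.7 kcal/mol of that gap again.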